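`C[C:2]1=[CH:3][CH:4]=[CH:1]C1.N#C[C:5]#[CH:9]>>C[C@:2]12C[C@H:1]([CH:4]=[CH:3]1)[CH:9]=[C:5]2C#N`

`N#C[C:2]1=[CH:3][CH:4]=[CH:1]C1.N#C[C:5]#[CH:9]>>N#C[C@:2]12C[C@H:1]([CH:4]=[CH:3]1)[CH:9]=[C:5]2C#N`

The two reactions shown share their class: either one, taken from left to right as drawn, is a Diels-Alder reaction with an alkyne as the dienophile.

One group is swapped between these two reactions: the methyl member has a methyl group on C2, the cyano member a cyano group on C2. On the left-hand side of each stands a cyclopentadiene ring with the double bonds C2-C3 and C4-C1, and beside it the alkyne, whose triple bond C5-C9 has a cyano group on C5 and a hydrogen on C9. On the right-hand side stands a single bicyclic molecule made from both. It has two bonds that the left-hand side lacks: C2-C5 and C1-C9. C2-C3 and C4-C1 drop to single bonds, C3-C4 rises to a double bond, and C5-C9 is a double bond where the left-hand side has a triple bond. No bond is lost outright. C1 and C2 are joined on the right-hand side by three bridges: the ring's methylene carbon, the pair C4 and C3, and the pair C9 and C5. The changed group sits directly on an atom whose bonds change, on both sides. On the left-hand side it is on C2, an end of the diene; on the right-hand side it is still on C2, the ring-junction carbon that holds the new C2-C5 bond.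

Lower means further towards the negative; at 1.0 kcal/mol or less apart, two reaction energies are too close to call; neither the kind of energy nor the medium changes: each number is an electronic reaction energy in the gas phase; the structures of reactants and products were optimised once, at B3LYP-D3(BJ)/def2-SVP, and both levels use them; for both members the reaction energy is taken between the separate, relaxed molecules of the two sides, right-hand side less left-hand side.

At B3LYP-D3(BJ)/def2-SVP the methyl member shows a reaction energy of -38.2 kcal/mol, the cyano member one of -30.3 kcal/mol; the methyl member's reaction energy is the lower of the two, by 7.9 kcal/mol.

The methyl member has a reaction energy of -40.6 kcal/mol at ωB97M-V/def2-TZVP, the cyano member one of -34.1 kcal/mol; the two differ by 6.5 kcal/mol, with the methyl member the lower.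

The difference, the cyano member's reaction energy less the methyl member's, is what a formal exchange would cost or give: the cyano member's reaction forwards together with the methyl member's backwards.

The methyl member's reaction energy shifts by -2.4 kcal/mol between B3LYP-D3(BJ)/def2-SVP and ωB97M-V/def2-TZVP; the cyano member's shifts by -3.8 kcal/mol; the difference between the two changes by 1.4 kcal/mol, from +7.9 kcal/mol to +6.5 kcal/mol.

The count for this class covers 112 pairs built from 157 reactions: the median sizes are 2.5 kcal/mol for the shift of a reaction energy and 0.5 kcal/mol for the change of a difference; in eight pairs out of ten the change stays at 1.4 kcal/mol or less; a lower member can be named at B3LYP-D3(BJ)/def2-SVP in 92 pairs: at ωB97M-V/def2-TZVP the same member is lower in 81, the other in none, and the call is too close in 11; the pairs counted for the class include this pair.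

For a pair of the class that was not counted, take the difference at ωB97M-V/def2-TZVP to be its value at B3LYP-D3(BJ)/def2-SVP: within 1.4 kcal/mol of that value eight times out of ten; the ranking is kept in 81 of 92 ranked pairs; for a single reaction energy the median shift is 2.5 kcal/mol: at least twice a difference's 0.5 kcal/mol; the accuracy of either level is not what these counts test.

Held against that rule, this pair's difference changes by 1.4 kcal/mol, within the rule's 1.4 kcal/mol; the ranking is the same both times: the methyl member lies lower at B3LYP-D3(BJ)/def2-SVP and at ωB97M-V/def2-TZVP.

How often such an estimate holds was counted on some computed cases of the class; for further cases it may hold less often.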